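`CC(C)([C@H]1CC(=O)N(c2ccccc2)C1=O)[C:6](C)=[O:5].[IrH+:1]<-1<-2<-3<-4<-5([N:3](CC[NH2:7]5)S(c5ccc(C)cc5)(=O)=O)<-[c-]5(C)[c]4([c]1(C)[c]3(C)[c]25C)C`

The organic partner is a ketone: C6 carries O5 and a methyl group and is bonded to a carbon bearing methyl groups, and that carbon is bonded to a succinimide ring with a phenyl group on its nitrogen. It is drawn as a separate molecule beside the iridium complex in the step `CC(C)([C@H]1CC(=O)N(c2ccccc2)C1=O)[C:6](C)=[O:5].[IrH+:1]<-1<-2<-3<-4<-5([N:3](CC[NH2:7]5)S(c5ccc(C)cc5)(=O)=O)<-[c-]5(C)[c]4([c]1(C)[c]3(C)[c]25C)C>>CC(C)([C@H]1CC(=O)N(c2ccccc2)C1=O)[C@@H:6](C)[OH:5].[Ir+:1]<-1<-2<-3<-45(<-[c]6(C)[c-]1(C)[c]2(C)[c]3([c]46C)C)[N:3](S(c1ccc(cc1)C)(=O)=O)CC[NH:7]5`. The two drawn molecules make up a single complex at the start and at the end. Both energies and geometries rest on OrbMol v2, which is a neural network potential. Reading the metal first, H1 is bonded to Ir1, N3 and N7 are bonded to Ir1 as well, and H7 sits on N7. In the starting complex Ir1 holds pentamethylcyclopentadienyl and a tosylated ethylenediamine. An arrow marks a ligand atom that lends electrons to the metal, and arrows from neighbouring carbons stand for one side-on hold. The charges drawn on the metal and on its ring cancel, and the complex is neutral. The drawing shows a transfer of two hydrogens, one from iridium and one from nitrogen, to a carbonyl group. In the drawing C6-H1 and O5-H7 form, and Ir1-H1 and N7-H7 break.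

The forecaster was given the drawing, the kind of step, the method and a note on the starting form, but no number. It read the metal as a saturated, neutral hydride, so it ruled out attachment of the ketone to iridium and took the step as outer-sphere, with the polar N7-H7 bond holding O5 and placing C6 under H1. It judged H1 strongly hydridic through the electron-rich ring and the amine, and it judged H7 more acidic through the sulfonyl group on N3, which also helped the metal accept amido character. It looked for a single concerted but asynchronous saddle point, with the hydride leading, H7 staying largely on N7 until after the crest, and Ir1-H1 only modestly beyond its normal length. It saw C6 as hindered by the methyl groups and the bulky imide ring, and it reasoned that strain against the ring and the tosyl group raised the barrier somewhat above that of a simple ketone. For the energy change, it weighed the new bonds to C6 and O5 against the lost hydride and amine bonds, counted on the nitrogen to stabilise the amido complex, and called the step mildly exothermic.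

Turning to the calculation, Ir1-H1 is 1.60 Å at the outset and 1.97 Å at the top, and N7-H7 passes from 1.02 Å at the outset to 1.13 Å at the top. The hydride still bridges metal and carbon at the transition state, nearer to carbon, while the proton is on the move. At the top C6-H1 is 1.25 Å, at the finish 1.10 Å, and O5-H7 is 0.98 Å at the finish. No length is given for O5-H7 at the saddle point, where the method is less certain. At the top O5-C6 is 1.32 Å; it is 1.21 Å at the outset and 1.42 Å at the finish. The angle Ir1-H1-C6 measures 153° at the top, and the angle N7-H7-O5 measures 165° at the top. Ir1-N7 is 2.15 Å at the outset, 2.10 Å at the top and 1.99 Å at the finish, and Ir1-N3 is 2.12 Å at the outset, 2.09 Å at the top and 2.02 Å at the finish. On C6-H1 at the saddle the forecaster said 1.55 Å, which is 0.30 Å too long, and the guess for Ir1-H1 at the saddle, 1.71 Å, came out 0.26 Å too short.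

OrbMol v2 was fitted to ωB97M-V/def2-TZVPD; a small network taught at this level on similar steps corrected its electronic energies. The electronic energies hold no zero-point energy, and a hydrogen moves in this step. The zero is the starting minimum, with gas-phase electronic energy. This step has a climb of 27.3 kcal/mol to the saddle point and an activation barrier of 19.7 kcal/mol for the way back. Only one starting arrangement and conformer of the partners was followed. On the barrier the forecaster said 12.0 kcal/mol, which is 15.3 kcal/mol too low. The step ends 7.6 kcal/mol above its start. The guess for the end minus the start, -4.0 kcal/mol, lay 11.6 kcal/mol too low. The earlier and later steps of the cycle were left out.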